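In `C[C:10]([CH3:6])=[C:1](C)[CH-:3][N+:9]#[C:5]c1cccc(C#N)c1>>C[C:10](=[CH2:6])/[C:1](C)=[CH:3]\[N:9]=[CH:5]\c1cccc(C#N)c1`, C6 on the left is a methyl carbon bonded to C10, and C5 carries a benzene ring with a cyano group in the meta position.

As drawn, from left to right, this step is a [1,6] shift of hydrogen from a methyl group, cis to the dipole on the far carbon of the vinyl group, to the nitrile carbon of a C-vinyl nitrile ylide, giving a 2-azatriene.

What is the molecule on the left? It is the nitrile ylide `C[C:10]([CH3:6])=[C:1](C)[CH-:3][N+:9]#[C:5]c1cccc(C#N)c1`. Its chain runs from C10 through C1 and C3 to N9 and C5. C10 and C1 are joined by a double bond, and each holds a further methyl group. C3 holds one hydrogen and a formal negative charge. N9 holds a formal positive charge and is triply bonded to C5, which has no hydrogen.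

What is the molecule on the right? It is the azatriene `[CH2:6]=[C:10](C)/[C:1](C)=[CH:3]\[N:9]=[CH:5]\c1cccc(C#N)c1`, an open chain with no formal charges. Three double bonds alternate with single bonds along C6, C10, C1, C3, N9 and C5. C6 ends the chain as a methylene group, and C5 holds one hydrogen beside its ring.

Which bonds are new and which are gone? H6-C5 forms and H6-C6 breaks: the hydrogen H6 leaves the methyl carbon and ends on the nitrile carbon. C6-C10 rises to a double bond, C10-C1 drops to a single bond, and C1-C3 rises to a double bond. The link between N9 and C5, drawn triple on the left, is drawn double on the right.

The geometries come from B3LYP-D3(BJ)/def2-SVP and stay the same at both levels; by reaction energy is meant the difference between the reactant and the product, each at its lowest located minimum; electronic energies in the gas phase are used throughout.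

This step's reaction energy is -25.6 kcal/mol at B3LYP-D3(BJ)/def2-SVP and -28.2 kcal/mol at ωB97M-V/def2-TZVP; that is a shift of -2.6 kcal/mol.

For this class (166 counted steps), the same change of level shifts the reaction energy by -4.0 kcal/mol in the median, by -5.5 kcal/mol to -2.6 kcal/mol in eight of ten; this step is among those counted and lies at the upper end of that span.

Given a further step of the class, take 4.0 kcal/mol off the value at B3LYP-D3(BJ)/def2-SVP, and the result estimates that step's reaction energy at ωB97M-V/def2-TZVP, usually to within 1.5 kcal/mol (how far that span reaches from its median); the margin is on the shift between the two levels alone, not on how accurate either level is.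

Applied to this step, the rule turns -25.6 kcal/mol into -29.6 kcal/mol (less 4.0 kcal/mol); the value computed at ωB97M-V/def2-TZVP is -28.2 kcal/mol, a gap of 1.4 kcal/mol, inside the margin; the rule aside, 2.6 kcal/mol separates the value at B3LYP-D3(BJ)/def2-SVP from the value at ωB97M-V/def2-TZVP.

How often such an estimate holds was counted on some computed cases of the class; for further cases it may hold less often.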